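`O=C(c1cccc([C:6]#[N+:4][S-:3])c1)C(F)(F)F.Br[C:5]#[CH:7]`

On the board we have two bonds to make, C6-C7 and S3-C5, in the reaction `O=C(c1cccc([C:6]#[N+:4][S-:3])c1)C(F)(F)F.Br[C:5]#[CH:7]>>O=C(c1cccc(-[c:6]2[n:4][s:3][c:5](Br)[cH:7]2)c1)C(F)(F)F`. Let us walk round the left side slowly. In `O=C(c1cccc([C:6]#[N+:4][S-:3])c1)C(F)(F)F` the carbon C6 carries the benzene ring and is joined by a triple bond to N4, which holds the formal positive charge, and N4 is joined in turn to S3, which holds the formal negative charge. The benzene ring has a second substituent, a trifluoroacetyl group, meta to C6. In `Br[C:5]#[CH:7]` we find one more triple bond, C7-C5, with bromine on C5 and hydrogen on C7.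

Now the right side, `O=C(c1cccc(-[c:6]2[n:4][s:3][c:5](Br)[cH:7]2)c1)C(F)(F)F`. The new ring there has five members: one nitrogen, one sulfur and three carbons. We trace it as C6, N4, S3, C5, C7 and back to C6. So C6 finds C7, the carbon with the hydrogen, and S3 finds C5, the carbon with the bromine. Bromine stays on C5, the hydrogen stays on C7, and the benzene ring stays on C6, with the trifluoroacetyl group untouched in the drawing. Nothing leaves: every atom of both partners is still there on the right.

The step drawn here, read from left to right, is a 1,3-dipolar cycloaddition of a nitrile sulfide to an alkyne.

Before we put numbers on the board, we fix our terms: what follows is electronic energy at B3LYP-D3(BJ)/def2-SVP in the gas phase wherever nothing else is named, with each barrier counted from the complex of the two partners. Bond orders are Wiberg bond orders in the IAO basis. Along the path the bonds change in one stage.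

Where does the transition state lie? The transition state lies at 21% of the stretch of the path in which the bonds change, and judged by how far the bond changes have come, the transition state is early. How high is the barrier at that point? The calculation gives a barrier of 13.7 kcal/mol in electronic energy above the complex of the two partners at B3LYP-D3(BJ)/def2-SVP in the gas phase. Next to it we write a barrier of 15.7 kcal/mol in electronic energy above the complex of the two partners at ωB97M-V/def2-TZVP//B3LYP-D3(BJ)/def2-SVP in the gas phase.

Now we look at the atom pairs C6 with C7 and S3 with C5: at 25% of the stretch of the path in which the bonds change the electronic energy at B3LYP-D3(BJ)/def2-SVP in the gas phase is 13.6 kcal/mol above the complex of the two partners, with C6-C7 at 2.29 Å (bond order 0.26), S3-C5 at 2.76 Å (0.23).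

Then, for the same two pairs, C6 with C7 and S3 with C5, at 98% of that stretch the energy is -66.0 kcal/mol, with C6-C7 at 1.49 Å (bond order 1.17), S3-C5 at 1.90 Å (1.07). The point at 98% of that stretch is not the path's end: its energy stands 13.8 kcal/mol above the minimum at the product end of the path. For the whole step we write down a reaction energy in electronic energy between the minima at the two ends of the path at B3LYP-D3(BJ)/def2-SVP in the gas phase that comes to -79.8 kcal/mol. This step's reaction energy is better taken from ωB97M-V/def2-TZVP, which on the same geometries gives -88.7 kcal/mol.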